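As a synthetic chemist I start with what hangs on the atoms that react. The azide `Fc1c(F)c(F)c([N:3]=[N+:1]=[N-:7])c(F)c1F` is a chain of three nitrogens, N3, N1 and N7, and N3 is the one tied to the aromatic ring. That ring carries five fluorines, so both ring carbons next to the one holding N3 bear a fluorine. N1 has the formal plus charge, N7 the formal minus charge, and N7 has nothing else on it. The partner `CC(=O)O[CH:2]=[CH2:6]` is vinyl acetate: C2 carries the oxygen of the acetate group and one hydrogen, and C6 is a plain methylene end.

Written out, the step is `Fc1c(F)c(F)c([N:3]=[N+:1]=[N-:7])c(F)c1F.CC(=O)O[CH:2]=[CH2:6]>>CC(=O)O[C@H:2]1[N:3](c2c(F)c(F)c(F)c(F)c2F)[N:1]=[N:7][CH2:6]1`.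

As drawn, from left to right, this step is a 1,3-dipolar cycloaddition of an azide to an alkene.

Two bonds form, N3-C2 and N7-C6. C2-C6 drops to a single bond, and so does N3-N1. The drawn product is a ring of five atoms, running N3, N1, N7, C6, C2. In it N7 holds C6 on one side and N1 on the other, while N3 holds the aromatic ring, C2 and N1. The aromatic ring stays on N3 and the acetate group stays on C2, so the two substituted ring atoms end up side by side, and C2 now holds four different groups. The acetate group itself, with its carbonyl and methyl, takes no part in the bond changes as drawn. N1 and N7 carry no formal charges in the product.

To follow this along the path I need two conventions. Unless the sentence names something else, read every energy as electronic energy at B3LYP-D3(BJ)/def2-SVP in the gas phase and every barrier as measured from the complex of the two partners. Also, by bond order is meant the Wiberg bond order in the IAO basis, by charge the IAO charge.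

The atoms to watch are N3 with C2 and N7 with C6: once 3% of the stretch of the path in which the bonds change lies behind, the electronic energy at B3LYP-D3(BJ)/def2-SVP in the gas phase has come to 10.4 kcal/mol above the complex of the two partners; N3-C2 measures 2.54 Å (bond order 0.05), N7-C6 measures 2.55 Å (0.06).

Where does the transition state lie? 42% of the stretch of the path in which the bonds change lies before the transition state. How high is the barrier there? The calculation gives a barrier of 19.5 kcal/mol above the complex of the two partners, in electronic energy at B3LYP-D3(BJ)/def2-SVP in the gas phase. Beside it stands a barrier of 22.8 kcal/mol above the complex of the two partners, in electronic energy at ωB97M-V/def2-TZVP//B3LYP-D3(BJ)/def2-SVP in the gas phase. How much of the change in bond order is done at that point? At the transition state the two forming bonds stand, on average, at 35% of their change in bond order; under 40% counts as early and over 60% as late, so it is early; the per cent of the stretch measures something else, the place on the way. The path has a single stage.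

Back to N3-C2 and N7-C6: once 99% of the stretch of the path in which the bonds change lies behind, the electronic energy at B3LYP-D3(BJ)/def2-SVP in the gas phase has come to 13.5 kcal/mol below the complex of the two partners; N3-C2 measures 1.58 Å (bond order 0.89), N7-C6 measures 1.50 Å (0.98).

From the point at 99% of that stretch the energy has 7.0 kcal/mol yet to fall to the minimum at the product end of the path. The step has a reaction energy that comes to -20.5 kcal/mol between the minima at the two ends of the path, in electronic energy at B3LYP-D3(BJ)/def2-SVP in the gas phase. With the geometries unchanged, a better level, ωB97M-V/def2-TZVP, gives this step a reaction energy of -28.5 kcal/mol.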